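Start with the two molecules as drawn: `C=[C:6]=[O:1].O=[C:4]=[CH:8]c1cccs1>>C=[C:6]1[O:1][C:4](=O)[C@H:8]1c1cccs1`. On the left, C6 is the central carbon of one ketene, with a methylene end on it and O1 double-bonded to it. In the other ketene, C4 is the central carbon and carries its own doubly bonded oxygen, while its neighbour C8 bears one hydrogen and a thiophene ring, attached through the ring carbon next to sulfur.

Which bonds must change? On the right, C8-C6 and C4-O1 are new, so two bonds form and a ring of four atoms closes, made up of C6, O1, C4 and C8. C8-C4 drops to a single bond, and C6-O1 drops to a single bond. The methylene end stays on C6 as a double bond outside the ring, and the thiophene ring stays on C8. As drawn, from left to right, this step is a [2+2] cycloaddition of two ketenes to a 4-alkylidene beta-lactone (the diketene type).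

How high is the step where its structures were found? The saddle point and the minima on both sides were optimised at B3LYP-D3(BJ)/def2-SVP, and every other level here is a single-point energy on those geometries. Unless the sentence names something else, read every energy as electronic energy at B3LYP-D3(BJ)/def2-SVP in the gas phase and every barrier as measured from the separated molecules. For the pair of ketenes, the calculation arrives at a barrier of 20.4 kcal/mol in electronic energy above the separated molecules at B3LYP-D3(BJ)/def2-SVP in the gas phase.

What do the other levels give for this same saddle point? The first of them gives a barrier of 24.0 kcal/mol in electronic energy above the separated molecules at B3LYP/6-31G(d)//B3LYP-D3(BJ)/def2-SVP in the gas phase. The next two give a barrier of 18.3 kcal/mol in electronic energy above the separated molecules at PBE0-D3(BJ)/def2-TZVP//B3LYP-D3(BJ)/def2-SVP in the gas phase and a barrier of 21.2 kcal/mol in electronic energy above the separated molecules at ωB97M-V/def2-TZVP//B3LYP-D3(BJ)/def2-SVP in the gas phase. The last pair of levels, with one name on two basis sets, gives a barrier of 21.8 kcal/mol in electronic energy above the separated molecules at ωB97X-D/def2-SVP//B3LYP-D3(BJ)/def2-SVP in the gas phase and a barrier of 22.8 kcal/mol in electronic energy above the separated molecules at ωB97X-D/def2-TZVP//B3LYP-D3(BJ)/def2-SVP in the gas phase.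

And the energy of the whole step, from the two ketenes to the four-membered ring? The level of the geometry gives a -25.3 kcal/mol reaction energy in electronic energy between the separate, relaxed molecules of the two sides at B3LYP-D3(BJ)/def2-SVP in the gas phase. In the same order as before, the first of the other levels gives a -22.5 kcal/mol reaction energy in electronic energy between the separate, relaxed molecules of the two sides at B3LYP/6-31G(d)//B3LYP-D3(BJ)/def2-SVP in the gas phase. The next two give a -28.2 kcal/mol reaction energy in electronic energy between the separate, relaxed molecules of the two sides at PBE0-D3(BJ)/def2-TZVP//B3LYP-D3(BJ)/def2-SVP in the gas phase and a -26.3 kcal/mol reaction energy in electronic energy between the separate, relaxed molecules of the two sides at ωB97M-V/def2-TZVP//B3LYP-D3(BJ)/def2-SVP in the gas phase. The last pair gives a -30.6 kcal/mol reaction energy in electronic energy between the separate, relaxed molecules of the two sides at ωB97X-D/def2-SVP//B3LYP-D3(BJ)/def2-SVP in the gas phase and a -24.8 kcal/mol reaction energy in electronic energy between the separate, relaxed molecules of the two sides at ωB97X-D/def2-TZVP//B3LYP-D3(BJ)/def2-SVP in the gas phase.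

How far does each barrier stand from the value at the geometry's own level? Take the levels once more in the same order. Set against B3LYP-D3(BJ)/def2-SVP, B3LYP/6-31G(d)//B3LYP-D3(BJ)/def2-SVP raises the barrier, counted from the separated molecules, by 3.6 kcal/mol; both barriers are in electronic energy in the gas phase. Turning to the next name, set against B3LYP-D3(BJ)/def2-SVP, PBE0-D3(BJ)/def2-TZVP//B3LYP-D3(BJ)/def2-SVP lowers the barrier, counted from the separated molecules, by 2.1 kcal/mol; both barriers are in electronic energy in the gas phase. For the third, set against B3LYP-D3(BJ)/def2-SVP, ωB97M-V/def2-TZVP//B3LYP-D3(BJ)/def2-SVP moves the barrier, counted from the separated molecules, by 0.8 kcal/mol: the two values count as about the same; both barriers are in electronic energy in the gas phase. That leaves the last pair of levels. Set against B3LYP-D3(BJ)/def2-SVP, ωB97X-D/def2-SVP//B3LYP-D3(BJ)/def2-SVP raises the barrier, counted from the separated molecules, by 1.4 kcal/mol; both barriers are in electronic energy in the gas phase. On the other basis set, set against B3LYP-D3(BJ)/def2-SVP, ωB97X-D/def2-TZVP//B3LYP-D3(BJ)/def2-SVP raises the barrier, counted from the separated molecules, by 2.4 kcal/mol; both barriers are in electronic energy in the gas phase.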